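`[CH:3]#[N+:5][NH-:7].CC(C)(C)[CH:8]=[CH2:9]`

The structures as drawn put a single group other than hydrogen on the reacting atoms, a tert-butyl group on C8: `[CH:3]#[N+:5][NH-:7].CC(C)(C)[CH:8]=[CH2:9]>>CC(C)(C)[C@H:8]1[CH:3]=[N:5][NH:7][CH2:9]1`. The step drawn here, read from left to right, is a 1,3-dipolar cycloaddition of a nitrile imine to an alkene. In the nitrile imine `[CH:3]#[N+:5][NH-:7]`, C3 bears one hydrogen and is triply bonded to N5, which carries the formal positive charge. N5 is singly bonded to N7, which carries the formal negative charge and one hydrogen. The chain of C3, N5 and N7 has no carbon substituent at either end. The alkene `CC(C)(C)[CH:8]=[CH2:9]` has its double bond between C8 and C9. C8 bears one hydrogen and the tert-butyl group, whose quaternary carbon holds three methyl groups and stands directly next to the reacting atom. C9 is a methylene end with two hydrogens. The two molecules meet end to end: the carbon end of the nitrile imine, C3, pairs with the substituted alkene carbon C8, and its nitrogen end, N7, pairs with the methylene end C9. Two bonds form, C3-C8 and N7-C9. C3-N5 drops to a double bond, and C8-C9 drops to a single bond. At the saddle point the reacting atoms form a ring of five atoms. The product `CC(C)(C)[C@H:8]1[CH:3]=[N:5][NH:7][CH2:9]1` is a neutral ring of five atoms holding one carbon-nitrogen double bond. C3 and N7 each keep their hydrogen, and C8, with its hydrogen, the tert-butyl group, C3 and C9 as its four neighbours, is a stereocentre, drawn as one configuration. On geometries from B3LYP-D3(BJ)/def2-SVP throughout: electronic energies in the gas phase, with barriers from the separated molecules. +3.2 kcal/mol: by so much this step's barrier moves from B3LYP-D3(BJ)/def2-SVP, 6.0 kcal/mol, to ωB97M-V/def2-TZVP, 9.2 kcal/mol. That move has a median of +3.7 kcal/mol in its class (173 steps computed alike) and runs from +3.0 kcal/mol to +5.3 kcal/mol in eight of ten: this step lies inside that span. The barrier at B3LYP-D3(BJ)/def2-SVP with the class's median added came within 1.6 kcal/mol of the barrier at ωB97M-V/def2-TZVP in eight of ten or more of these steps: allow for as much on a next step of the class. This step's own sum, 9.7 kcal/mol, misses its barrier at ωB97M-V/def2-TZVP by 0.5 kcal/mol: within the allowance.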